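Question: how high is the barrier, how long is the breaking bond at the saddle point, and where along the path does the saddle point lie when the three-membered ring of `[H]/N=C\[C@H:1]1[C-:5](C)[N+:2]1=[CH2:8]` opens to `[H]/N=C\[CH:1]=[C:5](/C)[N:2]=[CH2:8]`?

The forecaster reasoned that the reactant should sit high in energy. It pictured a small ring with a positive formal charge on the ring nitrogen and a negative one on the neighbouring carbon, and it thought that a methyl group would do nothing to steady that carbanion. The forecaster argued that opening the ring would cancel the two formal charges and would leave a neutral chain with conjugation running from the terminal imine to the methylene end. It reasoned that the lone pair on the carbanion would push toward the ring carbon that bears the imine group while the nitrogen departed. To the forecaster the positively charged nitrogen should leave readily, since the electrons left on it would become the lone pair of a neutral imine. From so large a driving force the forecaster concluded that the transition state should come early on the path, that the breaking bond should be stretched only somewhat beyond its ring value there, and that the barrier should be small.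

Now the structures as drawn. In the reactant C1, C5 and N2 make up the ring, C8 is the exocyclic methylene carbon on N2, and C5 carries the methyl group. C1-N2 breaks. C5-C1 rises to a double bond. The ring atoms are also the reacting atoms, and as to the course of the opening, the path has a single stage.

The geometry comes next. The optimised structures show C1-N2 at 1.47 Å at the reactant end of the path and C1-N2 at 1.69 Å at the transition state. On that distance, the forecast of 1.92 Å for C1-N2 came out 0.23 Å too long. The saddle point carries a single imaginary frequency of 563i cm-1.

How far has the electronic structure moved at that point? For what comes now, charges are IAO charges and bond orders are Wiberg bond orders in the IAO basis, at B3LYP-D3(BJ)/def2-SVP. The calculation finds C1-N2 with a bond order of 0.66 at the transition state, alongside C5-C1 with a bond order of 1.10 and C8-N2 with a bond order of 1.52. Counted along its own change, C1-N2 has made 28% of its change in bond order. The charges on the two ends of the breaking bond can be set side by side: the ring carbon has a charge of -0.05 e on C1 at the reactant end of the path and a charge of -0.07 e on C1 at the transition state. The nitrogen has a charge of 0.05 e on N2 at the reactant end of the path and a charge of 0.01 e on N2 at the transition state. Regarding the place of the saddle point on the path, the blind forecast that the transition state would be early holds: this is an early transition state.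

The energies remain. By convention, the level is M06-2X/def2-TZVP//B3LYP-D3(BJ)/def2-SVP in the gas phase and the energies are given in electronic energy, unless something else is named; a barrier is counted from the minimum at the reactant end of the path. The ring opening has a reaction energy in electronic energy between the minima at the two ends of the path at M06-2X/def2-TZVP//B3LYP-D3(BJ)/def2-SVP in the gas phase that comes to -55.3 kcal/mol. For the climb, two other functionals may be heard beforehand: one yields an 8.5 kcal/mol barrier in electronic energy above the minimum at the reactant end of the path at B3LYP-D3(BJ)/def2-SVP in the gas phase. Another yields a 9.3 kcal/mol barrier in electronic energy above the minimum at the reactant end of the path at ωB97M-V/def2-TZVP//B3LYP-D3(BJ)/def2-SVP in the gas phase. The answer to the opening question is a 10.8 kcal/mol barrier in electronic energy above the minimum at the reactant end of the path at M06-2X/def2-TZVP//B3LYP-D3(BJ)/def2-SVP in the gas phase. The blind forecast of 7.0 kcal/mol for the barrier in electronic energy above the minimum at the reactant end of the path at M06-2X/def2-TZVP//B3LYP-D3(BJ)/def2-SVP in the gas phase came out 3.8 kcal/mol too low.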